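Groups on the reacting atoms, read off `C[C:9](/[CH:3]=[C:8](/c1cccc(C#N)c1)[CH:2]=[CH2:6])=[C:1]=O>>C[C:9]1=[CH:3][C:8](c2cccc(C#N)c2)=[CH:2][CH2:6][C:1]1=O`: C1 carries the oxygen of the ketene and no hydrogen, C9 a methyl group, C8 a phenyl ring with a cyano group meta to its point of attachment, C3 and C2 one hydrogen each, and C6 is a methylene end. The step drawn here, read from left to right, is a six-electron ring closure of a dienylketene to a cyclohexa-2,4-dienone. The reactant `[CH2:6]=[CH:2]/[C:8](=[CH:3]\[C:9](C)=[C:1]=O)c1cccc(C#N)c1` is an open chain of six carbons running C1, C9, C3, C8, C2, C6, with the ketene at one end and a vinyl group at the other. C2 and C9 are drawn cis on the double bond between C3 and C8. The product `C[C:9]1=[CH:3][C:8](c2cccc(C#N)c2)=[CH:2][CH2:6][C:1]1=O` is a six-membered carbocycle built from those same six carbons, with C1 as its ketone carbon. Bond by bond, for later reference: C1-C6 forms, and that is the one new sigma bond. C1-C9 drops to a single bond. C9-C3 rises to a double bond. C3-C8 drops to a single bond. C8-C2 rises to a double bond. C2-C6 drops to a single bond. C6 now stands in the ring between C1 and C2, and it still has its two hydrogens. Every barrier here is an electronic energy at B3LYP-D3(BJ)/def2-SVP; nothing was optimised in a solvent model: the gas-phase geometries are kept, and the energy in such a model is computed on them as they are; a barrier is counted from the minimum at the reactant end of the path. This step's barrier is 6.5 kcal/mol in the gas phase and 6.0 kcal/mol in a conductor-like polarizable continuum model of acetonitrile, and the shift is -0.5 kcal/mol. Taking the 67 counted steps of the class together, the shifts centre on a median of -0.4 kcal/mol, with eight of ten inside -0.5 kcal/mol to -0.1 kcal/mol; this step belongs to those counted and lies at the lower edge of that span. Where a further step of this class comes in, the barrier in the gas phase less 0.4 kcal/mol serves as the estimate of the one in the conductor-like model of acetonitrile; that estimate has a margin of 0.3 kcal/mol, the span's greatest distance from the median; what the margin covers is the shift's spread among the counted steps, not a model's error; at 0.3 kcal/mol the margin is over half of the median's 0.4 kcal/mol: the rule says which way the barrier shifts rather than how far. With this step's own numbers the rule reads 6.5 kcal/mol less 0.4 kcal/mol, or 6.1 kcal/mol; the calculation in the conductor-like model of acetonitrile gives 6.0 kcal/mol; the gap, 0.1 kcal/mol, lies inside the margin; the barrier in the gas phase, left as it is, lies 0.5 kcal/mol from the value computed in the conductor-like model of acetonitrile.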